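Drawn as `O[CH:5]=[O:7].C=C(C)[CH:8]([OH:4])[CH3:9]>>C=C(C)[CH:8]=[O:4].O[CH:5]([OH:7])[CH3:9]`, the step has to make C5-C9 and O7-H4 and to break C9-C8 and H4-O4. In this step, as in every member of its class, a carbon-carbon bond forms, a hydrogen-oxygen bond forms, a carbon-carbon bond breaks, a hydrogen-oxygen bond breaks, a carbon-oxygen single bond becomes a double bond and a carbon-oxygen double bond becomes a single bond; the members are steps that start from two molecules, all from a public data set and recomputed here. In the steps of one class the same bonds change and the same ones share an atom; the members have at most 10 non-hydrogen atoms.

What are the two starting molecules? The first, `[O:7]=[CH:5]O`, is formic acid: C5 carries one hydrogen, a hydroxyl group and the doubly bonded O7. The second, `C=C(C)[CH:8]([CH3:9])[OH:4]`, is a secondary alcohol: C8 carries one hydrogen, the hydroxyl group O4-H4, the methyl group C9 and an isopropenyl group.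

What passes between the two molecules? C9 is a methyl group, handed over from C8 to C5 with its three hydrogens, and H4 passes from O4 to O7. Meanwhile C8-O4 rises to a double bond and C5-O7 drops to a single bond. At the saddle point the reacting atoms form a ring of six atoms.

What is new in the products? The first, `C=C(C)[CH:8]=[O:4]`, is an aldehyde, with C8 now a carbonyl carbon bearing one hydrogen and the isopropenyl group. The second, `[CH3:9][CH:5](O)[OH:7]`, is a geminal diol, with C5 now bearing the methyl group C9, one hydrogen and two hydroxyl groups, one of them O7-H4.

Counted from the separated molecules: electronic energies, gas phase, geometries from B3LYP-D3(BJ)/def2-SVP throughout. 73.5 kcal/mol at M06-2X/def2-TZVP, 75.1 kcal/mol at ωB97M-V/def2-TZVP: this step's barrier moves by +1.6 kcal/mol between the two. That move has a median of +1.4 kcal/mol in its class (119 steps computed alike) and runs from -0.2 kcal/mol to +2.2 kcal/mol in eight of ten: this step lies inside that span. A median move of +1.4 kcal/mol is less than the scatter around it: the allowance counts for more than the median; what carries over to a next step computed alike is the barrier at M06-2X/def2-TZVP plus the class's median, with an allowance of 1.6 kcal/mol, as an estimate of the barrier at ωB97M-V/def2-TZVP: the sum lay that near in eight of ten or more of the steps counted. Taken as it is, this step's barrier at M06-2X/def2-TZVP misses the one at ωB97M-V/def2-TZVP by 1.6 kcal/mol; the sum with the median, 74.9 kcal/mol, is 0.2 kcal/mol off, within the allowance. The 119 steps counted include this step.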